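In `CC(=O)[N:7]=[S@:5](C)[CH2:1][CH:4]=[CH2:3]>>CC(=O)[N:7]([CH2:3][CH:4]=[CH2:1])[S:5]C`, the bond to be made is C3-N7 and the bond to be broken is C1-S5. The step drawn here, read from left to right, is a [2,3] rearrangement of an allyl sulfilimine to an N-allyl sulfenamide. The reactant has S5 bonded to a methyl group, to the allyl chain through its methylene carbon C1, and by a double bond to N7, which bears an acetyl group. Within the chain, C1 is bonded to C4, and C4 is doubly bonded to the terminal methylene carbon C3. In the product, N7 carries three substituents: the acetyl group, S5 and the allyl chain, now attached through C3. S5 has two neighbours there, the methyl carbon and N7, and its bond to N7 is drawn single. C3-C4 drops to a single bond and C4-C1 rises to a double bond, which makes C1 the terminal methylene carbon. The reactant is drawn with a stereocentre at S5; the product carries no stereo mark at sulfur. The two levels differ in how the energy is computed, not in the structures: the geometries are those of B3LYP-D3(BJ)/def2-SVP; reaction energies are differences between the reactant and the product, each at its lowest located minimum; all energies are electronic energies in the gas phase. This step's reaction energy is -21.5 kcal/mol at M06-2X/def2-TZVP and -20.1 kcal/mol at ωB97M-V/def2-TZVP: the reaction energy shifts by +1.4 kcal/mol. For this class (70 counted steps), the median shift is +1.2 kcal/mol, with eight of ten between +0.4 kcal/mol and +1.8 kcal/mol; this step, one of those counted, lies inside that span. For a further step in this class, add 1.2 kcal/mol to its reaction energy at M06-2X/def2-TZVP to estimate the one at ωB97M-V/def2-TZVP, with a margin of 0.8 kcal/mol, that span's farthest reach from its median; that margin is on the change of level alone; the margin, 0.8 kcal/mol, is more than half of the median's 1.2 kcal/mol: the rule tells which way the reaction energy shifts rather than by how much. On this step: -21.5 kcal/mol plus 1.2 kcal/mol gives -20.3 kcal/mol; at ωB97M-V/def2-TZVP the calculation gives -20.1 kcal/mol; the two values lie 0.2 kcal/mol apart, inside the margin; taken over unchanged, the value at M06-2X/def2-TZVP would lie 1.4 kcal/mol from the one at ωB97M-V/def2-TZVP.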